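In `Brc1ccc(C[C:2]#[CH:4])cc1.C[B:9](Cl)[Cl:7]>>C[B:9](Cl)/[CH:4]=[C:2](/Cc1ccc(Br)cc1)[Cl:7]`, the two alkyne carbons differ in what they carry: C4 is the terminal carbon and bears a hydrogen atom, whereas C2 is the internal carbon and bears a methylene group, which links it to a benzene ring with a bromine atom para to that methylene. B9 bears a methyl group and two chlorine atoms, and Cl7 is one of those two chlorine atoms. The step drawn here, read from left to right, is a haloboration of an alkyne, boron and the halogen adding to one side over four centres. The first reactant, `[CH:4]#[C:2]Cc1ccc(Br)cc1`, is a terminal alkyne, and the second, `C[B:9](Cl)[Cl:7]`, is a three-coordinate borane. The single product, `C[B:9](Cl)/[CH:4]=[C:2](\[Cl:7])Cc1ccc(Br)cc1`, is a chloroalkene that also carries boron. Two bonds are new on the product side: C4-B9 joins boron to the terminal carbon, and C2-Cl7 joins chlorine to the internal carbon. One bond is gone: B9-Cl7 breaks. C4-C2 is a triple bond in the alkyne and a double bond in the product. C4, C2, B9 and Cl7 are the four centres of the addition. As drawn, B9 on C4 and Cl7 on C2 stand on the same side of C4-C2, and the methylene group on C2 stands on the side opposite B9. Each reaction energy is the difference between the separate, relaxed molecules of the two sides: what the product side has, less what the reactant side has; throughout this class two molecules become one; everything here is at B3LYP-D3(BJ)/def2-SVP in the gas phase, the geometries and harmonic frequencies too; each species counts as an ideal gas at 1 atm, 298.15 K. The electronic reaction energy of this step, -22.0 kcal/mol, becomes -6.4 kcal/mol in free energy: the correction amounts to +15.6 kcal/mol. +13.1 kcal/mol is the entropy term by itself: two freely moving molecules have become one, which trades translation and rotation for vibration; zero-point energy and thermal enthalpy make up the other +2.5 kcal/mol of the correction. Leaving the class aside and counting all 22,021 computed steps in which two molecules become one, none larger than 28 non-hydrogen atoms, the correction has a median of +18.1 kcal/mol, and four in five lie between +16.1 kcal/mol and +19.7 kcal/mol; for a step whose class is not counted, that gives: electronic reaction energy plus 18.1 kcal/mol, margin 2.0 kcal/mol. The margin is too narrow for some kinds of joining, though, whose correction is only about 15 kcal/mol. Among 62 counted steps of this class the median correction is +13.7 kcal/mol; +12.6 kcal/mol to +14.6 kcal/mol holds four in five; this step lies over that range. With the class known, add 13.7 kcal/mol to a further step's electronic reaction energy to get the one in free energy, with a margin of 1.1 kcal/mol (how far that range reaches from its median); such a margin covers the correction alone and says nothing of how accurate either reaction energy is. For this step the count of molecules alone leads to -3.9 kcal/mol, the calculation to -6.4 kcal/mol: a gap of 2.5 kcal/mol, outside the count's margin of 2.0 kcal/mol. With the class's median instead, -22.0 kcal/mol plus 13.7 kcal/mol makes -8.3 kcal/mol, 1.9 kcal/mol away from the computed -6.4 kcal/mol, outside the class's margin of 1.1 kcal/mol; the nearer estimate is the class's.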